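The bonds that have to be made in `C[N-:1][N+:3]#[C:7]C(F)(F)F.C1CC1[C:5]#[CH:2]>>C[n:1]1[n:3][c:7](C(F)(F)F)[cH:2][c:5]1C1CC1` are C7-C2 and N1-C5. The step drawn here, read from left to right, is a 1,3-dipolar cycloaddition of a nitrile imine to an alkyne. No bond has to break outright: C7-N3, drawn as a triple bond in `C[N-:1][N+:3]#[C:7]C(F)(F)F`, and C2-C5, drawn as a triple bond in `[CH:2]#[C:5]C1CC1`, each remain as bonds of the new ring. In the nitrile imine the chain of reacting atoms runs N1, N3, C7: N1 carries a formal negative charge and a methyl group, N3 carries a formal positive charge and no substituent, and C7 carries a trifluoromethyl group. The alkyne is terminal: C2 carries a hydrogen atom, and C5 carries a cyclopropyl group. C7-C2 joins the carbon end of the nitrile imine to the hydrogen-bearing alkyne carbon, and N1-C5 joins the methylated nitrogen to the cyclopropyl-bearing alkyne carbon. The product `C[n:1]1[n:3][c:7](C(F)(F)F)[cH:2][c:5]1C1CC1` is a pyrazole with five ring atoms, in which N1 and N3 are the adjacent nitrogens and C2 is the one ring carbon bearing hydrogen. Barriers are told in electronic energy, at B3LYP-D3(BJ)/def2-SVP; barriers are heights above the separated molecules; the structures are the gas-phase ones throughout, and a solvent model is laid on them in single-point calculations. For this step a barrier of 3.4 kcal/mol in the gas phase stands beside one of 4.8 kcal/mol in a conductor-like polarizable continuum model of toluene; that makes a shift of +1.4 kcal/mol. Among the steps counted for the class, 341 in all, this change of medium moves the barrier by +1.2 kcal/mol in the median; +0.8 kcal/mol to +1.7 kcal/mol covers eight of ten steps; this step, itself counted, lies within that span. Turning to a further step of this class, add 1.2 kcal/mol to its barrier in the gas phase to estimate the one in the conductor-like model of toluene; that estimate has a margin of 0.5 kcal/mol, the farthest that the span runs from its median; that margin is on the change of medium alone. Worked through for this step, 3.4 kcal/mol plus 1.2 kcal/mol equals 4.6 kcal/mol, and the calculation in the conductor-like model of toluene has 4.8 kcal/mol, a distance of 0.2 kcal/mol, inside the margin; the barrier in the gas phase, left as it is, lies 1.4 kcal/mol from the value computed in the conductor-like model of toluene.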